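`CC(C)C[C:1]1=[CH:2][CH2:5]O[CH2:4]1`

An isobutyl group sits on C1, an alkene carbon of the five-membered ring, in `CC(C)C[C:1]1=[CH:2][CH2:5]O[CH2:4]1>>CC(C)C[c:1]1[cH:2][cH:5]o[cH:4]1.[H][H]`. As drawn, from left to right, this step is a loss of dihydrogen from a five-membered ring (a 1,4-elimination across the ring). The reactant is a dihydrofuran, a cyclic ether: the ring oxygen links C5 and C4, each of which carries two hydrogens, and the ring double bond joins C1 to C2, which bears one hydrogen. Of these hydrogens, H5 stands on C5 and H4 on C4. Two bonds to hydrogen break, H5-C5 and C4-H4, and the new bond H5-H4 forms. C2-C1 drops to a single bond, while C5-C2 and C1-C4 each rise to a double bond. The ring of `CC(C)C[c:1]1[cH:2][cH:5]o[cH:4]1` is now a furan, with one hydrogen left on C5 and one on C4. Both barriers are electronic energies in the gas phase, counted from the reactant at its lowest located minimum, on geometries from B3LYP-D3(BJ)/def2-SVP. The barrier of this step: 55.4 kcal/mol at M06-2X/def2-TZVP; 53.9 kcal/mol at ωB97M-V/def2-TZVP; the move, -1.5 kcal/mol. The moves of 266 steps computed alike in its class have the median -1.1 kcal/mol; between -1.7 kcal/mol and -0.9 kcal/mol fall eight of ten moves: this step lies inside that span. For a next step computed alike expect the barrier at ωB97M-V/def2-TZVP within 0.6 kcal/mol of its barrier at M06-2X/def2-TZVP plus the class's median: it held in eight of ten or more of these steps. The bare distance between this step's two barriers is 1.5 kcal/mol; adding the median gives 54.3 kcal/mol and leaves 0.4 kcal/mol: within the allowance. This step is itself among the 266 steps counted.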